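Which groups sit on the reacting atoms of `C[N-:8][N+:2]#[C:1]c1ccc(F)cc1.Cl[C:3]#[CH:5]>>C[n:8]1[n:2][c:1](-c2ccc(F)cc2)[c:3](Cl)[cH:5]1`? As drawn, from left to right, this step is a 1,3-dipolar cycloaddition of a nitrile imine to an alkyne.

The nitrile imine `C[N-:8][N+:2]#[C:1]c1ccc(F)cc1` offers a chain of three reacting atoms: C1, N2 and N8. A methyl group sits on N8, which carries the formal negative charge. N2 carries the formal positive charge and bears no group; it stands between N8 and C1, with a triple bond to C1. C1 carries a phenyl ring with fluorine on the ring carbon opposite the point of attachment. That fluorine and the methyl group stand outside the bonds that change.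

What does the alkyne bring? In `Cl[C:3]#[CH:5]`, C3 and C5 are joined by a triple bond. C3 bears chlorine and C5 bears hydrogen, so the two ends of the alkyne are different.

Which atoms pair up? C1, the carbon with the aryl group, meets C3, the carbon with chlorine: C1-C3 forms. N8, the nitrogen with the methyl group, meets C5, the carbon with hydrogen: N8-C5 forms. As drawn, two bonds form and none breaks.

What becomes of the two triple bonds? C1-N2 drops to a double bond in the Kekulé drawing of the product, and C3-C5 drops to a double bond in that drawing as well.

What is new in the product? `C[n:8]1[cH:5][c:3](Cl)[c:1](-c2ccc(F)cc2)[n:2]1` is a five-membered ring of two nitrogens and three carbons, with no formal charges. N8 now bears methyl and C5, and C1 bears the aryl group and C3.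

Geometries from B3LYP-D3(BJ)/def2-SVP; on them electronic energies in the gas phase, barriers from the separated molecules. This step's barrier reads 3.5 kcal/mol at B3LYP-D3(BJ)/def2-SVP and 6.1 kcal/mol at B3LYP-D3(BJ)/def2-TZVP, a move by +2.6 kcal/mol. Its class, 103 steps computed alike, has a median of +2.5 kcal/mol for that change, with eight of ten from +2.0 kcal/mol to +3.6 kcal/mol: this step lies inside that span. What to allow for on a next step of this class computed alike: 1.1 kcal/mol around the barrier at B3LYP-D3(BJ)/def2-SVP with the class's median added, as in eight of ten or more of these steps. Held against this step: the sum, 6.0 kcal/mol, lies 0.1 kcal/mol from the barrier at B3LYP-D3(BJ)/def2-TZVP, 6.1 kcal/mol: inside the allowance.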